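The groups on and next to the reacting atoms are where I start, in `O=C(C[C:3](CC(=O)C(F)(F)F)=[O+:8][O-:6])C(F)(F)F.C[OH:2]>>C[O:2][C:3](CC(=O)C(F)(F)F)(CC(=O)C(F)(F)F)[O:8][OH:6]`. The larger partner, `O=C(C[C:3](CC(=O)C(F)(F)F)=[O+:8][O-:6])C(F)(F)F`, has its reacting carbon C3 joined to two identical arms. Each arm begins with a methylene group directly on C3. That methylene carries a ketone carbonyl, and the carbonyl carbon in turn carries a trifluoromethyl group. C3 bears no hydrogen: its three neighbours are the two methylene carbons and O8, and the link to O8 is drawn double. O8 carries a formal positive charge. Beyond it sits O6, the end of the chain, with a formal negative charge and nothing else attached. The other partner, `C[OH:2]`, is methanol: O2 carries a methyl group and H2. The ketone groups and the trifluoromethyl groups carry no labels, and they appear unchanged on the far side of the arrow.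

The step drawn here, read from left to right, is a gas-phase addition of the O-H bond of a single water or alcohol molecule across a carbonyl oxide.

Now the bookkeeping, atom by atom, as a chemist does it with a pencil. C3-O2 forms, and this puts a methoxy group on C3. O2-H2 breaks, so the oxygen of methanol gives up its hydrogen. O6-H2 forms, and the bare end oxygen picks that hydrogen up. C3-O8 drops to a single bond. That makes two bonds formed and one broken, with the hydrogen travelling from one oxygen to another in the same step as drawn. The product is `C[O:2][C:3](CC(=O)C(F)(F)F)(CC(=O)C(F)(F)F)[O:8][OH:6]`. In it, C3 has four single bonds: one to the methoxy oxygen O2, one to O8, and one to each of the two arms. O8 is still joined to O6, and O6 now ends in H2, which makes a hydroperoxide group on C3. Both formal charges of the larger partner are gone, and the product is drawn neutral throughout. The methyl group stays on O2 from start to finish.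

Counted from the complex of the two partners, the energies are electronic, at B3LYP-D3(BJ)/def2-SVP in the gas phase; how far a bond has come is measured by the share made of its change in Wiberg bond order from end to end of the path.

The barrier comes to 7.6 kcal/mol, the reaction energy to -29.5 kcal/mol.

At the saddle point C3-O2 measures 1.93 Å (bond order 0.39), O6-H2 measures 1.52 Å (bond order 0.24) and O2-H2 measures 1.06 Å (bond order 0.62).

On the mean the three forming and breaking bonds have come 29% of their way at the saddle point; the 79 steps of its class computed alike show a median of 27%, eight of ten between 20% and 32%: this step lies inside that span.

Cut in two at their median reaction energy, -31.0 kcal/mol, these steps part so: the more downhill half has its saddle points at a median of 23%, the other half at 29%: in this class the bonds have come less far at the saddle points of the more downhill steps; this step is of the less downhill half.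

Its class beside two others computed alike, in the order of their median reaction energies; each gives that median and the median of how far the bonds have come at the saddle points: 3,936 steps of the kind a Diels-Alder reaction: -35.1 kcal/mol, 35%; this step's own class, 79 steps: -31.0 kcal/mol, 27%; 494 steps of the kind a retro-hetero-Diels-Alder loss of carbon dioxide from a 3,6-dihydro-2-pyranone to a diene: -0.4 kcal/mol, 53%.

On a next step of this step's class allow for 7 points to either side of the class's median: eight of ten or more of its steps lie within that; less far the more downhill that next step is.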